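Which groups sit on or next to the reacting atoms of `CCC(=O)[C:6](/[CH:9]=[N:2]/C)=[CH:8]/[O:5][SiH:7](C)C>>CCC(=O)/[C:6](=[CH:9]/[N:2](C)[SiH:7](C)C)[CH:8]=[O:5]`? The step drawn here, read from left to right, is a 1,5-shift of a silyl group from oxygen to nitrogen.

The silyl group is built on Si7, which carries one hydrogen and two methyl groups and is bound to O5. The other neighbour of O5 is C8, a carbon with one hydrogen and a double bond to C6. C6 also bears a propanoyl group and C9. C9 has one hydrogen and a double bond to N2, and N2 carries a methyl group.

What is each molecule? The reactant is a silyl ether of an enol, with an imine carbon on C6. The product is an enamine with an aldehyde group on C6, and C8 is the carbon of that aldehyde group.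

Which bonds are new, and which are gone? The N2-Si7 bond is new on the product side, and the O5-Si7 bond is gone. O5 and N2 stand at the two ends of a chain through C8, C6 and C9.

What happens along that chain? C8-O5 rises to a double bond, N2-C9 drops to a single bond, and C6-C8 drops to a single bond. C6 has its double bond to C9 in the product, and N2 has three neighbours: C9, a methyl carbon and Si7.

All energies are electronic energies in the gas phase; the geometries come from B3LYP-D3(BJ)/def2-SVP and stay the same at both levels; reaction energies are differences between the reactant and the product, each at its lowest located minimum. This step's reaction energy is -2.8 kcal/mol at B3LYP-D3(BJ)/def2-SVP and -1.8 kcal/mol at B3LYP-D3(BJ)/def2-TZVP: a shift of +1.0 kcal/mol.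

For this class (38 counted steps), the same change of level shifts the reaction energy by +1.5 kcal/mol in the median, by +1.1 kcal/mol to +2.2 kcal/mol in eight of ten; not among those counted, this step lies under that span.

For a further step in this class, the estimate of the reaction energy at B3LYP-D3(BJ)/def2-TZVP is the value at B3LYP-D3(BJ)/def2-SVP plus 1.5 kcal/mol, allowing 0.7 kcal/mol, as far as that span reaches from the median; such a margin covers the move from one level to the other and says nothing of the error left at the second.

This step by the rule: -2.8 kcal/mol plus 1.5 kcal/mol comes to -1.3 kcal/mol, where B3LYP-D3(BJ)/def2-TZVP gives -1.8 kcal/mol; the two values lie 0.5 kcal/mol apart, inside the margin; if the 1.5 kcal/mol is left out, the gap comes to 1.0 kcal/mol; a step beyond the span's end nearer the median can still lie inside the margin, which is the span's longer side.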